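How high is the barrier of the step `O(C(=O)c1nc(/C=C\CNC(OC)=O)oc1)Cc1cccc2n(cc(Cl)c21)C[C:9]#[CH:8].c1(ccc(C[N:7]=[N+:6]=[N-:4])cc1)F>>n1c(coc1/C=C\CNC(=O)OC)C(OCc1c2c(n(C[c:9]3[cH:8][n:4][n:6][n:7]3Cc3ccc(F)cc3)cc2Cl)ccc1)=O`, and how long are the forming bonds C8-N4 and C9-N7 at its transition state?

The forecaster reasoned that the alkyne was unactivated. The forecaster was shown the drawings, the bonds that change, the method and what was asked, but no number. The forecaster judged the methylene on the indole nitrogen to be only weakly withdrawing. It reasoned that the ester, oxazole, chloroindole and carbamate groups were too remote to influence the reacting atoms. The barrier should therefore stay close to that of a simple alkyl azide with a simple alkyl alkyne. The forecaster assumed that bending the azide and the alkyne would be the chief cost and that early orbital interaction would repay it only in part. The forecaster expected a small penalty from the benzyl group beside the propargylic methylene. It reasoned that some contact between the aromatic groups might be lost at the saddle point. Both effects should push the barrier slightly upward. The forecaster thought that some contact would remain, and it concluded that no large increase should appear.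

For the geometry, the forecaster reasoned that bond formation should run ahead at the substituted nitrogen N7. It thought that joining the two substituted termini would restrain C9-N7. It thought that the C8-N4 contact could close more freely. The forecaster concluded that these effects would nearly cancel, with C9-N7 slightly the shorter of two almost equal bonds.

This is a cycloaddition of an azide to a terminal alkyne that gives the 1,5-triazole.

Numbers mean gas-phase electronic energy, counted from the two partners' complex. The origin of both energies and geometries is a neural network potential named OrbMol v2. The potential imitates ωB97M-V/def2-TZVPD. Geometries and energies both include a correction from a small network taught on similar steps at the potential's target DFT level.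

For the height of the step, the computation gives an activation barrier of 23.3 kcal/mol. The blind guess of 22.0 kcal/mol for the barrier came out 1.3 kcal/mol too low. The step as a whole has an energy change of -70.9 kcal/mol, between the minima at either end. Just one starting conformer and arrangement of the partners was followed.

Now the atoms themselves. In the reactants C8 and C9 are the two carbons of the alkyne, and N7, N6 and N4 make up the azide chain, with N7 on the benzylic carbon. In the product these atoms make up the triazole ring, with C8 bonded to N4 and C9 bonded to N7.

Charges and Wiberg bond orders are from GFN2-xTB. The alkyne unit of the saddle point carries a bond order of 2.59 for C8-C9 at the saddle point, and the azide unit carries a bond order of 1.50 for N7-N6 and a bond order of 2.02 for N6-N4. Between the two partners stand a bond order of 0.29 for C8-N4 and a bond order of 0.22 for C9-N7.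

The lengths of these two contacts answer the remaining question. The computed structure shows C8-N4 measuring 2.09 Å at the saddle point. The forecast of 2.17 Å for C8-N4 proved 0.08 Å too long. Across the other contact it shows C9-N7 measuring 2.17 Å at the saddle. The forecast of 2.14 Å for C9-N7 came out 0.03 Å too short. The guess that C9-N7 would be the shorter of the two bonds did not hold.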